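How far can somebody get with this step from the structures alone, before any calculation?

A forecaster here would have the structures and the bonds that change in view, and would have no number of the calculation. So let us begin with what anyone can read off the drawing. The step as drawn is `CC(C)(C)[N+:8](=[CH2:6])[O-:3].N#CC[CH:1]=[CH2:2]>>CC(C)(C)[N:8]1[CH2:6][C@H:1](CC#N)[CH2:2][O:3]1`.

As drawn, from left to right, this step is a 1,3-dipolar cycloaddition of a nitrone to an alkene.

Here partner A is `[CH2:6]=[N+:8]([O-:3])C(C)(C)C`, which bears O3, C6 and N8, and partner B is `[CH2:2]=[CH:1]CC#N`, which bears C1 and C2. In partner A, N8 carries a tert-butyl group and a double bond to C6, and O3 sits on N8 with a formal negative charge. In partner B, C1 carries a cyanomethyl group and C2 is the terminal carbon of the double bond. Two bonds form, C6-C1 and O3-C2, and the atoms N8, C6, C1, C2 and O3 close a ring of five. C6-N8 drops to a single bond, and so does C1-C2.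

Now follow the forecaster's thinking. The forecaster reasoned that the cyanomethyl group on C1 was only weakly withdrawing and not conjugated with the double bond. It thought that partner B would be close to an ordinary monosubstituted olefin. It reasoned that a carbon-carbon bond at the substituted carbon would add to the cost of the step. The forecaster expected both bonds to grow in the same transition state. It reasoned that O3 would be the nucleophilic end and that C2 would be the open terminal carbon. It expected a shorter O3-C2 and a longer C6-C1. The forecaster concluded that both distances would still be away from their final values and that the transition state would be central.

Now to the calculation, one item at a time, with the geometry as our starting place. For the carbon-carbon bond, the calculation has C6-C1 at 1.53 Å at the product end of the path and C6-C1 at 2.12 Å at the transition state. The forecast of 2.28 Å for C6-C1 was 0.16 Å too long. The carbon-oxygen bond comes out at O3-C2 at 1.41 Å at the product end of the path and O3-C2 at 2.02 Å at the transition state. The forecast of 2.08 Å for O3-C2 was 0.06 Å too long, which counts as a hit.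

To ask how far the bonds have come we need one definition: by bond order is meant the Wiberg bond order in the IAO basis, by charge the IAO charge, at B3LYP-D3(BJ)/def2-SVP. The bond order of C6-C1 at the transition state, 0.44, and that of O3-C2, 0.42, are about the same. Inside the partners the optimised structure carries a bond order of 1.35 for C6-N8 at the transition state, a bond order of 1.45 for C1-C2 and a bond order of 1.20 for N8-O3. C6-C1 stands at 44% of its change in bond order, and O3-C2 stands at 42% of its change in bond order. The two forming bonds have made 43% of their change in bond order on average, and that comes with a synchronicity of 0.97 at the transition state. The blind forecast that the transition state would be central holds: this is a central transition state. Along the path the bonds change in one stage.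

We turn to energy now, and what follows is free energy (low modes after Grimme, 1 M) at ωB97M-V/def2-TZVP on geometries from B3LYP-D3(BJ)/def2-SVP in the gas phase, with each barrier counted from the complex of the two partners, wherever nothing else is named. Across the whole step the calculation has a reaction energy that comes to -21.0 kcal/mol in free energy (low modes after Grimme, 1 M) between the minima at the two ends of the path at ωB97M-V/def2-TZVP//B3LYP-D3(BJ)/def2-SVP in the gas phase. Next comes the price of reaching the saddle point, split between the partners and what they do to each other. The 15.0 kcal/mol of electronic energy to distort partner A, the 13.5 kcal/mol of electronic energy to distort partner B and the electronic interaction energy of -20.7 kcal/mol between them add up to the barrier of 7.8 kcal/mol in electronic energy above the separated molecules at B3LYP-D3(BJ)/def2-SVP in the gas phase. For the step itself, the calculation arrives at a 22.2 kcal/mol barrier in free energy (low modes after Grimme, 1 M) above the complex of the two partners at ωB97M-V/def2-TZVP//B3LYP-D3(BJ)/def2-SVP in the gas phase. The blind forecast of 22.0 kcal/mol for the barrier in free energy (low modes after Grimme, 1 M) above the complex of the two partners at ωB97M-V/def2-TZVP//B3LYP-D3(BJ)/def2-SVP in the gas phase was 0.2 kcal/mol too low, which counts as a hit.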